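In `C[C:3]1=[C:9](C(F)F)[N:4](C)[C:8](=[O:1])[C:2]1=O>>C[C:3](/[C:9](C(F)F)=[N:4]/C)=[C:2]=O.[C-:8]#[O+:1]` the bonds that have to be broken are N4-C8 and C8-C2, and no bond is drawn between atoms that were apart. The step drawn here, read from left to right, is a loss of carbon monoxide from a pyrrole-2,3-dione to an imidoylketene. The starting material `C[C:3]1=[C:9](C(F)F)[N:4](C)[C:8](=[O:1])[C:2]1=O` is a five-membered ring of C2, C3, C9, N4 and C8. N4 carries a methyl group and is bonded to C8, the carbonyl carbon that holds O1, which makes that part of the ring an amide. C2 is a ketone carbon, bonded to both C8 and C3. C3 carries a methyl group, C9 carries the difluoromethyl group, and a double bond joins these two ring carbons. C8 and O1 end up as carbon monoxide, `[C-:8]#[O+:1]`, in which C8-O1 is a triple bond with a formal negative charge on C8 and a formal positive charge on O1. The chain `C/[N:4]=[C:9](/[C:3](C)=[C:2]=O)C(F)F` is open: N4-C9 rises to a double bond, C3-C9 drops to a single bond, and C2-C3 rises to a double bond. C2 now bears its oxygen as a ketene end, and N4 is an imine nitrogen bearing its methyl group. In this class one molecule passes through the saddle point; its barriers here are measured from the reactant at its lowest located minimum, at B3LYP-D3(BJ)/def2-SVP, gas phase, on that level's own geometries and harmonic frequencies. At absolute zero the vibrations still hold energy, the zero-point energy; its change up to the saddle point corrects the electronic barrier. This step's barrier: 51.0 kcal/mol in electronic energy, 47.9 kcal/mol with zero-point energy; the correction is -3.1 kcal/mol. Four in five of 220 counted steps of the class show a correction from -3.7 kcal/mol to -3.2 kcal/mol, median -3.5 kcal/mol; this step's correction lies over that range. Taking 3.5 kcal/mol off the electronic barrier of each of these steps gave the one with zero-point energy to within 0.3 kcal/mol in at least four cases in five: the margin to keep. Here: 47.5 kcal/mol with the median correction, 47.9 kcal/mol by the calculation: 0.4 kcal/mol apart, outside the margin.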